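The forecaster thought first of a ring closing across a ring. In `C[C:6]1=[C:1](C)[N:9]=[CH:8]NC1` the double bond C1-C6 and the double bond C8-N9 are linked through the single bond C1-N9, all within one six-membered ring. The forecaster pictured these four atoms as a conjugated unit that would close on itself.

What must change in the drawn structures? The bond C6-C8 forms across the ring. C1-C6 drops to a single bond, C8-N9 drops to a single bond, and C1-N9 rises to a double bond. The product `C[C:1]1=[N:9][CH:8]2NC[C:6]12C` holds two fused four-membered rings, and C6 becomes a bridgehead carbon that bears a methyl group.

How high would the barrier be? The forecaster reasoned that the unit is locked inside the ring, so that its ends could not twist in the way an easy closure would need. It reasoned that the path would have to pass through an electronically unfavourable arrangement. The forecaster judged the bicyclic product to be costly to make, so it expected the barrier to cover the reaction energy and an added price for the closure itself. In the forecaster's view the methyl groups and the ring nitrogens would give no help.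

Where on the path would the saddle point lie? The forecaster argued that a step paying so much energy should have a transition state like its product. It expected the new bond to be already rather short there, and it concluded that the transition state would be late.

Now to what the calculation gives for the geometry. The reacting atoms form a ring of four atoms at the saddle point, and the path runs in one stage. The calculation gives C6-C8 measuring 2.07 Å at the transition state, against C6-C8 measuring 1.56 Å at the product end of the path. The motion through the saddle point carries a single imaginary frequency of 390i cm-1.

How far has the bonding moved at that point? A word on definitions: charges are IAO charges and bond orders are Wiberg bond orders in the IAO basis, at B3LYP-D3(BJ)/def2-SVP. The calculation gives a C6-C8 bond order of 0.47 at the transition state, and C6-C8 stands at 46% of its change in bond order. Around the four-membered ring it finds a C1-C6 bond order of 1.20, a C1-N9 bond order of 1.58 and a C8-N9 bond order of 1.18.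

What does the step cost? As a convention, what follows is electronic energy at ωB97M-V/def2-TZVP on geometries from B3LYP-D3(BJ)/def2-SVP in the gas phase wherever nothing else is named, with each barrier counted from the minimum at the reactant end of the path. The calculation gives a reaction energy of 38.1 kcal/mol in electronic energy between the minima at the two ends of the path at ωB97M-V/def2-TZVP//B3LYP-D3(BJ)/def2-SVP in the gas phase. As for the climb, on this one geometry the barrier in electronic energy above the minimum at the reactant end of the path in the gas phase comes to 69.1 kcal/mol at B3LYP-D3(BJ)/def2-SVP, 68.0 kcal/mol at M06-2X/def2-TZVP and 65.0 kcal/mol at ωB97M-V/def2-TZVP.

The verdicts remain, item by item. On the length of the new bond: the blind forecast of 2.05 Å for C6-C8 at the transition state came out 0.02 Å too short, which counts as a hit. On the place of the saddle point along the path: the blind forecast that the transition state would be late does not hold: the transition state is central. On the barrier: the blind forecast of 48.0 kcal/mol for the barrier in electronic energy above the minimum at the reactant end of the path at ωB97M-V/def2-TZVP//B3LYP-D3(BJ)/def2-SVP in the gas phase came out 17.0 kcal/mol too low.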